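Question: for the addition of `[CH2:6]=[CH:3]/[CH:9]=[CH:2]/F` to `O=C1[CH:5]=[CH:7]C(=O)O1`, how does the computed barrier depend on the level at which the energy is evaluated?

At the saddle point the reacting atoms C2, C9, C3, C6, C5 and C7 form a ring of six atoms, and the arrangement is endo. The labelled reaction is `F/[CH:2]=[CH:9]/[CH:3]=[CH2:6].O=C1OC(=O)[CH:7]=[CH:5]1>>O=C1OC(=O)[C@H:7]2[C@@H:2](F)[CH:9]=[CH:3][CH2:6][C@@H:5]12`. In the diene `F/[CH:2]=[CH:9]/[CH:3]=[CH2:6]` the fluorine stands on C2, and C6 is the methylene end. In the anhydride `O=C1OC(=O)[CH:7]=[CH:5]1` the carbons C5 and C7 each carry a carbonyl group. Two bonds form: C6-C5 is a new bond, and C2-C7 is a new bond. Within the diene, C6-C3 drops to a single bond and C9-C2 drops to a single bond, while C3-C9 rises to a double bond. In the anhydride, C5-C7 drops to a single bond. The product `O=C1OC(=O)[C@@H]2CC=C[C@H](F)[C@H]12` holds a new six-membered carbon ring joined to the anhydride ring.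

The saddle point and the minima on both sides were optimised at B3LYP-D3(BJ)/def2-SVP in the gas phase; every other level is a single point on those structures. Two things are open. By how much does the barrier differ at each of the other levels? And what does each barrier come to?

An energy needs its convention: barriers are counted from the separated molecules; unless something else is named they are given in electronic energy, in the gas phase, at B3LYP-D3(BJ)/def2-SVP.

The shifts come before the barriers, one level after another. With the basis set kept, going from B3LYP-D3(BJ)/def2-SVP to B3LYP/def2-SVP//B3LYP-D3(BJ)/def2-SVP, in electronic energy in the gas phase, raises the barrier, counted from the separated molecules, by 10.5 kcal/mol. For the next level, going from B3LYP-D3(BJ)/def2-SVP to M06-2X/6-311+G(d,p)//B3LYP-D3(BJ)/def2-SVP, in electronic energy in the gas phase, raises the barrier, counted from the separated molecules, by 4.0 kcal/mol. With the triple-zeta basis set, going from B3LYP-D3(BJ)/def2-SVP to M06-2X/def2-TZVP//B3LYP-D3(BJ)/def2-SVP, in electronic energy in the gas phase, raises the barrier, counted from the separated molecules, by 6.0 kcal/mol. For the remaining level, going from B3LYP-D3(BJ)/def2-SVP to ωB97X-D/6-311+G(d,p)//B3LYP-D3(BJ)/def2-SVP, in electronic energy in the gas phase, raises the barrier, counted from the separated molecules, by 6.9 kcal/mol.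

Now the barriers themselves, in the same order. The geometry's own level has a barrier in electronic energy above the separated molecules at B3LYP-D3(BJ)/def2-SVP in the gas phase that comes to 6.7 kcal/mol. The calculation finds a barrier in electronic energy above the separated molecules at B3LYP/def2-SVP//B3LYP-D3(BJ)/def2-SVP in the gas phase that comes to 17.1 kcal/mol. Next stands a barrier in electronic energy above the separated molecules at M06-2X/6-311+G(d,p)//B3LYP-D3(BJ)/def2-SVP in the gas phase that comes to 10.6 kcal/mol. Then comes a barrier in electronic energy above the separated molecules at M06-2X/def2-TZVP//B3LYP-D3(BJ)/def2-SVP in the gas phase that comes to 12.7 kcal/mol. The list of barriers closes with a barrier in electronic energy above the separated molecules at ωB97X-D/6-311+G(d,p)//B3LYP-D3(BJ)/def2-SVP in the gas phase that comes to 13.5 kcal/mol.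

What does the step release at these levels? The computed values begin with a -45.5 kcal/mol reaction energy in electronic energy between the separate, relaxed molecules of the two sides at B3LYP-D3(BJ)/def2-SVP in the gas phase. It is followed by a -37.3 kcal/mol reaction energy in electronic energy between the separate, relaxed molecules of the two sides at B3LYP/def2-SVP//B3LYP-D3(BJ)/def2-SVP in the gas phase. The single point after that yields a -46.3 kcal/mol reaction energy in electronic energy between the separate, relaxed molecules of the two sides at M06-2X/6-311+G(d,p)//B3LYP-D3(BJ)/def2-SVP in the gas phase. The fourth entry is a -43.2 kcal/mol reaction energy in electronic energy between the separate, relaxed molecules of the two sides at M06-2X/def2-TZVP//B3LYP-D3(BJ)/def2-SVP in the gas phase. The answer ends with a -46.9 kcal/mol reaction energy in electronic energy between the separate, relaxed molecules of the two sides at ωB97X-D/6-311+G(d,p)//B3LYP-D3(BJ)/def2-SVP in the gas phase.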